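`Clc1ccc[n:9]c1.CC(C)[C:8](=[O:3])[O:4][OH:6]`

Start with the drawing. N9 is the nitrogen of a six-membered ring, and a chlorine sits on the ring carbon one atom removed from it. The other molecule carries a peroxide chain: H6 on O6, O6 on O4, O4 on C8. C8 also bears the double-bonded O3 and an isopropyl group.

The reaction as drawn: `Clc1ccc[n:9]c1.CC(C)[C:8](=[O:3])[O:4][OH:6]>>Clc1ccc[n+:9]([O-:6])c1.CC(C)[C:8]([OH:3])=[O:4]`.

As drawn, from left to right, this step is an oxidation of a pyridine at nitrogen to its N-oxide by a peracid.

Reading the two sides against each other, N9-O6 forms and O6-O4 breaks. O6-H6 breaks as well, and H6-O3 forms. On the acid side, C8-O3 drops to a single bond and O4-C8 rises to a double bond.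

The forecaster reasoned that the chlorine would make the lone pair on N9 less available and raise the barrier. The forecaster thought the branched alkyl group would make the peracid a slightly weaker oxidant. Both effects should nudge the barrier up. The forecaster argued that trading the weak peroxide bond for a strong bond between O3 and H6 and a new bond at N9 would make the step clearly exothermic.

For the numbers, one convention: the level is ωB97M-V/def2-TZVP//B3LYP-D3(BJ)/def2-SVP in the gas phase, the energies are given in electronic energy and a barrier is counted from the separated molecules, unless something else is named. The calculation gives a 24.7 kcal/mol barrier above the separated molecules, in electronic energy at ωB97M-V/def2-TZVP//B3LYP-D3(BJ)/def2-SVP in the gas phase. As to the height of this climb, the blind forecast of 21.0 kcal/mol for the barrier in electronic energy above the separated molecules at ωB97M-V/def2-TZVP//B3LYP-D3(BJ)/def2-SVP in the gas phase lies 3.7 kcal/mol under the calculated value.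

That is only one way of quoting the same saddle point. Zero-point energy is the vibrational energy a molecule keeps even at absolute zero. With that term included, the saddle point stands at a 24.4 kcal/mol barrier above the separated molecules, in electronic energy with zero-point energy at ωB97M-V/def2-TZVP//B3LYP-D3(BJ)/def2-SVP in the gas phase. Enthalpy brings a 24.5 kcal/mol barrier above the separated molecules, in enthalpy at ωB97M-V/def2-TZVP//B3LYP-D3(BJ)/def2-SVP in the gas phase. Free energy comes next, with a 35.3 kcal/mol barrier above the separated molecules, in free energy (harmonic, 1 atm) at ωB97M-V/def2-TZVP//B3LYP-D3(BJ)/def2-SVP in the gas phase. Treating the low modes differently gives a 37.1 kcal/mol barrier above the separated molecules, in free energy (low modes after Grimme, 1 atm) at ωB97M-V/def2-TZVP//B3LYP-D3(BJ)/def2-SVP in the gas phase. Changing the standard state leads to a 33.4 kcal/mol barrier above the separated molecules, in free energy (harmonic, 1 M) at ωB97M-V/def2-TZVP//B3LYP-D3(BJ)/def2-SVP in the gas phase. With both changes the saddle point stands at a 35.2 kcal/mol barrier above the separated molecules, in free energy (low modes after Grimme, 1 M) at ωB97M-V/def2-TZVP//B3LYP-D3(BJ)/def2-SVP in the gas phase.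

Now the same geometries under other functionals and basis sets. The barrier in electronic energy above the separated molecules in the gas phase, always with the saddle point and the minima on both sides as optimised at B3LYP-D3(BJ)/def2-SVP, comes to 14.1 kcal/mol at B3LYP-D3(BJ)/def2-SVP, 17.4 kcal/mol at B3LYP/6-31G(d), 27.5 kcal/mol at M06-2X/6-31G(d), 21.8 kcal/mol at ωB97X-D/6-311+G(d,p) and 24.7 kcal/mol at ωB97M-V/def2-TZVP. Measured against the geometry's own level, the shifts run as follows. First, going from B3LYP-D3(BJ)/def2-SVP to B3LYP/6-31G(d)//B3LYP-D3(BJ)/def2-SVP, in electronic energy in the gas phase, raises the barrier, counted from the separated molecules, by 3.3 kcal/mol. Next, going from B3LYP-D3(BJ)/def2-SVP to M06-2X/6-31G(d)//B3LYP-D3(BJ)/def2-SVP, in electronic energy in the gas phase, raises the barrier, counted from the separated molecules, by 13.4 kcal/mol. Then, going from B3LYP-D3(BJ)/def2-SVP to ωB97X-D/6-311+G(d,p)//B3LYP-D3(BJ)/def2-SVP, in electronic energy in the gas phase, raises the barrier, counted from the separated molecules, by 7.7 kcal/mol.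

Solvent shifts come last. The barrier, counted from the separated molecules, falls by 5.2 kcal/mol on the way from the gas phase into a conductor-like polarizable continuum model of acetonitrile, at B3LYP-D3(BJ)/def2-SVP, in electronic energy, and the barrier, counted from the separated molecules, falls by 3.8 kcal/mol on the way from the gas phase into the SMD (solvation model based on density) continuum model of acetonitrile, at B3LYP-D3(BJ)/def2-SVP, in electronic energy. Likewise, the barrier, counted from the separated molecules, falls by 2.7 kcal/mol on the way from the gas phase into a conductor-like polarizable continuum model of toluene, at B3LYP-D3(BJ)/def2-SVP, in electronic energy, and the barrier, counted from the separated molecules, falls by 2.0 kcal/mol on the way from the gas phase into the SMD (solvation model based on density) continuum model of toluene, at B3LYP-D3(BJ)/def2-SVP, in electronic energy.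

Where does the step lead? The path ends with a reaction energy that comes to -24.8 kcal/mol between the minima at the two ends of the path, in electronic energy at ωB97M-V/def2-TZVP//B3LYP-D3(BJ)/def2-SVP in the gas phase. The same ends carry a reaction energy that comes to -27.3 kcal/mol between the minima at the two ends of the path, in electronic energy at B3LYP-D3(BJ)/def2-SVP in the gas phase. The step also shows a reaction energy that comes to -20.1 kcal/mol between the separate, relaxed molecules of the two sides, in electronic energy at ωB97M-V/def2-TZVP//B3LYP-D3(BJ)/def2-SVP in the gas phase. The blind forecast of -32.0 kcal/mol for the reaction energy in electronic energy between the separate, relaxed molecules of the two sides at ωB97M-V/def2-TZVP//B3LYP-D3(BJ)/def2-SVP in the gas phase lies 11.9 kcal/mol under the calculated value.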